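We begin with the groups next to the metal, and we write the whole step on the board: `CC(=O)OC[C@]12CCCC(C)(C)[C@@H]3[C@H]1[C@@]1(CO1)[C:6](=[O:3])C[C@@H]32.[FeH2:8]<-1<-2(<-[P:9](CC[NH:1]2CC[P:5]1(C)C)(C)C)<-[C-]#[O+]>>CC(=O)OC[C@]12CCCC(C)(C)[C@@H]3[C@H]1[C@@]1(CO1)[C@@H:6]([O-:3])C[C@@H]32.[FeH+:8]<-1<-2(<-[NH:1](CC[P:5]2(C)C)CC[P:9]1(C)C)<-[C-]#[O+]`. The ligands on Fe8 at the start include carbon monoxide and an amine pincer with two dimethylphosphino arms. Hydrides H8a and H8b also sit on Fe8, the arms end in P5 and P9, and N1 is bonded to Fe8 and carries H1. OrbMol v2 (a neural network potential) supplied structures and energies. The partner is an epoxy ketone: C6 carries O3 and sits in a carbon ring between an epoxide carbon and a methylene group, and an acetate hangs from the far side of the skeleton. What happens here is the shift of a hydride from a pincer complex of iron to a carbonyl group, as far as the ion pair. In the drawing C6-H8b forms, and Fe8-H8b breaks.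

The drawing leaves us some questions. Where do the partners sit before anything moves? Which spin state do we assign? Does H8b let go of Fe8 entirely? What becomes of H1? Does O3 stay on C6?

We take the shape point by point, from the outset through the top to the finish. At the start the two molecules lie together as one complex. The complex was taken as a singlet throughout. No bond lengths are given for the start and the end, as too few were checked. We turn to the hydrogen in transit. C6-H8b stands at 1.66 Å at the top, and at the top Fe8-H8b is 1.64 Å. Now we look at the carbonyl oxygen and its neighbour on nitrogen. At the top O3-C6 comes to 1.25 Å, and O3···H1 is 2.05 Å at the top. N1-H1 is 1.02 Å at the top. We finish this point with the frame around iron. At the top Fe8-H8a measures 1.55 Å, and Fe8-N1 is 2.07 Å at the top. At the top Fe8-P9 comes to 2.19 Å, and Fe8-P5 stands at 2.19 Å at the top. Though it is not drawn, at the end H8b is still held by Fe8 as well. H1 stays on N1, and at the end it holds O3 in an ion pair, and its own move was not followed.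

OrbMol v2 was fitted to ωB97M-V/def2-TZVPD; a small network taught at this level on similar steps corrected the electronic energies. We now write the energies beside the drawing. Gas-phase electronic energy is meant, counted from the starting minimum. We read off a 7.8 kcal/mol barrier. The start is one located arrangement of the partners, in one conformer, which need not be the lowest. Counted from the start, the final form is 1.5 kcal/mol higher. We also note a return barrier of 6.3 kcal/mol. Electronic energies contain no zero-point energy, and a hydrogen moves in this step.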